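Question: for the cycloaddition `N#C[C:1]1=[CH:2]C[CH:6]=[CH:5]1.N#C[C:9]#[CH:8]>>N#C[C:1]1=[CH:5][C@H:6]2C[C@@H:2]1[C:9](C#N)=[CH:8]2`, how does the computed barrier differ among the levels applied to one set of optimised structures?

Answer. The ring compound `N#C[C:1]1=[CH:2]C[CH:6]=[CH:5]1` is a five-membered carbocycle with two double bonds, C2-C1 and C5-C6, joined through the single bond C1-C5. A cyano group stands on C1, next to the terminus C2. The other terminus, C6, carries only hydrogen, and a methylene group links C2 and C6. The alkyne `N#C[C:9]#[CH:8]` bears its cyano group on C9, while C8 carries a hydrogen. In the product `N#C[C:1]1=[CH:5][C@H:6]2C[C@@H:2]1[C:9](C#N)=[CH:8]2` C2-C9 forms and C6-C8 forms. C1-C5 rises to a double bond. C2-C1 drops to a single bond, and so does C5-C6. The triple bond C9-C8 is drawn as a double bond in the product. The two carbons that bear cyano groups, C1 and C9, end up as neighbours of the same bridgehead, C2. At the saddle point the reacting atoms form a ring of six atoms.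

How high is the climb to this saddle point, and by how much does the answer depend on the level that evaluates it? The convention comes first: the level is B3LYP-D3(BJ)/def2-SVP in the gas phase and the energies are given in electronic energy, unless something else is named; a barrier is counted from the separated molecules. The saddle point and the minima on both sides were optimised there, and every other level is a single point on those structures.

What does the dispersion term do? The comparison with the uncorrected level finds that at B3LYP-D3(BJ)/def2-SVP, in electronic energy, the D3(BJ) dispersion term lowers the barrier, counted from the separated molecules, by 7.5 kcal/mol.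

Next come the other levels, by name and then by basis set. For the small basis set, in electronic energy in the gas phase, the change from B3LYP-D3(BJ)/def2-SVP to ωB97X-D/def2-SVP//B3LYP-D3(BJ)/def2-SVP raises the barrier, counted from the separated molecules, by 4.1 kcal/mol. With the Pople-type basis set, in electronic energy in the gas phase, the change from B3LYP-D3(BJ)/def2-SVP to ωB97X-D/6-311+G(d,p)//B3LYP-D3(BJ)/def2-SVP raises the barrier, counted from the separated molecules, by 5.6 kcal/mol. With the triple-zeta basis set, in electronic energy in the gas phase, the change from B3LYP-D3(BJ)/def2-SVP to ωB97X-D/def2-TZVP//B3LYP-D3(BJ)/def2-SVP raises the barrier, counted from the separated molecules, by 6.7 kcal/mol. For the remaining level, in electronic energy in the gas phase, the change from B3LYP-D3(BJ)/def2-SVP to ωB97M-V/def2-TZVP//B3LYP-D3(BJ)/def2-SVP raises the barrier, counted from the separated molecules, by 5.2 kcal/mol.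

What are the barriers themselves? In the calculation, keeping the structures of the saddle point and of the minima on both sides as B3LYP-D3(BJ)/def2-SVP gave them, the barrier in electronic energy above the separated molecules in the gas phase is 12.7 kcal/mol at B3LYP-D3(BJ)/def2-SVP, 20.2 kcal/mol at B3LYP/def2-SVP, 17.8 kcal/mol at ωB97M-V/def2-TZVP, 18.3 kcal/mol at ωB97X-D/6-311+G(d,p), 16.8 kcal/mol at ωB97X-D/def2-SVP and 19.4 kcal/mol at ωB97X-D/def2-TZVP.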